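The groups around the reacting atoms can be read straight off the drawing: `COC(=O)[C@@]1(CO)C[C@H:8]2[CH:3]=[CH:6][C@@H:9]1[N:5]=[N:1]2>>COC(=O)[C@@]1(CO)C[CH:8]=[CH:3][CH:6]=[CH:9]1.[N:1]#[N:5]`. C9 carries one hydrogen and is joined to a quaternary ring carbon, which bears a methyl ester and a hydroxymethyl group. C8 also carries one hydrogen and is joined to a ring methylene, and that methylene is joined to the same quaternary carbon. C3 and C6 each carry one hydrogen and share a carbon-carbon double bond, with C3 joined to C8 and C6 joined to C9. These four labelled carbons, the methylene and the quaternary carbon make up a six-membered carbon ring. A two-nitrogen link spans that ring from C8 to C9, with N1 on C8, N5 on C9 and a double bond between the two nitrogens. In this step, C8-N1 breaks and N5-C9 breaks, and N1 and N5 leave as dinitrogen, joined by a triple bond. C8-C3 rises to a double bond, C9-C6 rises to a double bond, and C6-C3 drops to a single bond. The carbon ring now holds a conjugated diene, and C8 and C9 each bear one hydrogen and no nitrogen. The numbers of 49 reactions of our own computing, each, as drawn, a retro-Diels-Alder loss of dinitrogen from the bridged adduct of an azine and an alkene or allene, stand together on a card (a summary in numbers, counted over reactions of one class) of this reaction's class; all of them start from the adduct of 3-methyl-1,2,4,5-tetrazine, pyridazine or a 1,2,4-triazine, and a monosubstituted alkene, an (E)-1,2-disubstituted alkene, a 1,1-disubstituted or trisubstituted alkene, or a cyclopropene; their size: 14 to 17 non-hydrogen atoms in all. The setting: electronic energy, ωB97M-V/def2-TZVP//B3LYP-D3(BJ)/def2-SVP, the gas phase; a barrier is measured from the minimum at the reactant end of the path. Eight of ten barriers of the card lie between 9.3 kcal/mol and 12.3 kcal/mol; the median is 11.2 kcal/mol. With each member left out in turn, the median of the others misses its barrier by 1.3 kcal/mol on the mean and comes within two kcal/mol for 88% of them. The estimate for this reaction is 10.9 kcal/mol: the median of the members beside it. This reaction's own calculation finds a barrier of 11.7 kcal/mol. Among the card's barriers this one lies inside the span that holds eight of ten. At 0.8 kcal/mol too low, the estimate's miss is smaller than the card's mean error of 1.3 kcal/mol. The card tells the two breaking bonds by their length: in each of its reactions the shorter one and the longer one; at the saddle point, for the shorter breaking bond (C8-N1 here) eight of ten of the card's reactions have 1.77 Å to 1.82 Å, the card estimates 1.80 Å, and the calculation gives 1.82 Å; for the longer breaking bond (N5-C9 here) eight of ten of the card's reactions have 1.81 Å to 1.86 Å, the card estimates 1.83 Å, and the calculation gives 1.86 Å.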